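`Cl[C:7](=[CH2:1])[CH:9]=[O:8].C1C[CH:4]=[CH:3]O1>>Cl[C:7]1=[CH:9][O:8][C@H:3]2OCC[C@H:4]2[CH2:1]1`

`CC[C:7](=[CH2:1])[CH:9]=[O:8].C1C[CH:4]=[CH:3]O1>>CC[C:7]1=[CH:9][O:8][C@@H:3]2OCC[C@@H:4]2[CH2:1]1`

As drawn, from left to right, either reaction is a hetero-Diels-Alder reaction of a heterodiene with an alkene.

One swap between the two structures: the chloro member has a chlorine atom on C7, the ethyl member an ethyl group on C7. Each heterodiene is an unsaturated aldehyde. C1 is a terminal methylene carbon double-bonded to C7, C7 is singly bonded to the aldehyde carbon C9, and C9 is double-bonded to O8. The alkene partner in both is a dihydrofuran, a five-membered ring with one oxygen; C3, bonded to that ring oxygen, is double-bonded to C4.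

Both members make the same two new bonds: C1-C4 forms and O8-C3 forms. No bond breaks outright. C1-C7 drops to a single bond, C9-O8 drops to a single bond, C4-C3 drops to a single bond, and C7-C9 rises to a double bond. C7 is in neither new bond. The changed group sits on C7, an inner carbon of the heterodiene, next to C1, which takes a new bond. Each product is a fused bicycle: a six-membered ring of C1, C7, C9, O8, C3 and C4, holding the C7-C9 double bond, shares C4-C3 with the five-membered ring. C3 now carries two oxygens, O8 and the ring oxygen. The chlorine or the ethyl group stays on C7.

Two barriers that lie 1.0 kcal/mol or less apart count as too close to call; the level and the medium stay the same throughout: B3LYP-D3(BJ)/def2-SVP, in the gas phase; both kinds of energy rest on the geometries computed at B3LYP-D3(BJ)/def2-SVP, and the harmonic frequencies are computed there too; the two barriers have one kind of zero: the separated molecules; a free energy here means 298.15 K and an ideal gas at 1 atm for every molecule; at the saddle point the two molecules move as one: of two molecules' translation and rotation only one molecule's is left, and the free energy counts that loss where the electronic energy does not. The members are compared by their exo transition states, and the endo ones are left out.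

In electronic energy, the chloro member has a barrier of 9.9 kcal/mol and the ethyl member one of 14.7 kcal/mol: the two lie 4.8 kcal/mol apart, and the chloro member has the lower barrier.

In free energy the calculation gives 24.9 kcal/mol for the chloro member and 29.5 kcal/mol for the ethyl member; the chloro member's is the lower by 4.6 kcal/mol.

Between electronic energy and free energy the two barriers move by +15.0 kcal/mol (the chloro member) and +14.8 kcal/mol (the ethyl member): the gap (the ethyl member's barrier less the chloro member's) goes from +4.8 kcal/mol to +4.6 kcal/mol and so moves by 0.2 kcal/mol.

For the 110 pairs counted in this class, which 138 reactions make up, the same change of the kind of energy moves a barrier by 14.5 kcal/mol in the median and a pair's gap by 0.2 kcal/mol, sizes without sign; eight of ten gaps move by 0.4 kcal/mol or less; the order that is called in electronic energy, in 65 pairs, stands in free energy in 64, is turned round in none and is too close to call in 1; this pair is one of those counted.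

If a further pair of this class is in question, what the gap is in electronic energy serves as the estimate in free energy, and 0.4 kcal/mol is what eight of ten keep within; a single barrier is another matter: its median move, 14.5 kcal/mol, is at least twice the gap's, 0.2 kcal/mol; none of these numbers says how accurate the harmonic treatment is.

With 0.2 kcal/mol, the move of this pair's gap lies within the 0.4 kcal/mol that eight of ten keep; the pair's order holds: the chloro member has the lower barrier in electronic energy and in free energy.

How often such an estimate holds was counted on some computed cases of the class; for further cases it may hold less often.

Outside that comparison, on the same geometries, the more reliable ωB97M-V/def2-TZVP gives electronic barriers of 17.3 kcal/mol for the chloro member and 22.5 kcal/mol for the ethyl member.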